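`FC(F)(F)[C:4]1=[C:1](C(F)(F)F)[C@:3]2(C3OCCO3)O[C@H:5]1[CH:9]=[CH:8]2`

The bonds to break, C3-C1 and C5-C4, stand in the labelled drawing: `FC(F)(F)[C:4]1=[C:1](C(F)(F)F)[C@:3]2(C3OCCO3)O[C@H:5]1[CH:9]=[CH:8]2>>FC(F)(F)[C:4]#[C:1]C(F)(F)F.C1COC([c:3]2o[cH:5][cH:9][cH:8]2)O1`. As drawn, from left to right, this step is a retro-Diels-Alder loss of an alkyne from a 7-oxanorbornadiene to a furan. The left side is one bicyclic molecule. Its six-membered carbon ring runs C1, C4, C5, C9, C8, C3, and an oxygen atom bridges C3 and C5. C4 and C1 share one double bond of that ring, and each of them carries a trifluoromethyl group. C9 and C8 share the other double bond, and each of them carries one hydrogen. C5 carries one hydrogen too. C3 carries a dioxolane ring, five-membered with two oxygens and three carbons, attached through the carbon that stands between its two oxygens. The right side is two separate molecules. One is the alkyne, built on C4 and C1, with a trifluoromethyl group at each end. The other is a furan, whose five-membered ring consists of the oxygen, C3, C8, C9 and C5, with the dioxolane ring on C3. C3 and C5, both stereocentres on the left, are ring carbons of the furan on the right, one on each side of its oxygen. On the product side, no bond joins two atoms that were apart in the reactant. C3-C1 breaks, and C5-C4 breaks. C4-C1 rises to a triple bond. C3-C8 rises to a double bond, and C9-C5 rises to a double bond as well. C8-C9 drops to a single bond. One set of geometries, optimised at B3LYP-D3(BJ)/def2-SVP, serves both levels; all energies are electronic energies in the gas phase; each reaction energy is taken between the separate, relaxed molecules of the two sides. This step's reaction energy reads 15.2 kcal/mol at B3LYP/def2-SVP and 26.0 kcal/mol at B3LYP-D3(BJ)/def2-SVP; the shift is +10.8 kcal/mol. Within the class, over 242 counted steps, the shift has a median of +7.0 kcal/mol, eight of ten from +5.5 kcal/mol to +10.2 kcal/mol; this step, one of those counted, lies over that span. With a further step of this class in hand, the class's rule gives that step's reaction energy at B3LYP-D3(BJ)/def2-SVP as the one at B3LYP/def2-SVP plus 7.0 kcal/mol, give or take 3.2 kcal/mol, as far as that span reaches from the median; the margin tells how well the one level can stand in for the other in this class, not how accurate either is. For this step the rule yields 15.2 kcal/mol plus 7.0 kcal/mol, that is 22.2 kcal/mol; the value computed at B3LYP-D3(BJ)/def2-SVP is 26.0 kcal/mol; the difference, 3.8 kcal/mol, is outside the margin.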